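In `[CH:3]#[N+:5][O-:1].COC(=O)[C:7]#[C:4]c1ccccc1>>COC(=O)[c:7]1[cH:3][n:5][o:1][c:4]1-c1ccccc1` the alkyne carbon C7 carries a methyl ester group, joined through the carbonyl carbon, and its neighbour C4 carries a phenyl ring, and neither of these two carbons bears a hydrogen. In the other molecule the atoms C3, N5 and O1 stand in a chain: C3 bears one hydrogen and a triple bond to N5, N5 carries the formal positive charge, and O1 carries the formal negative charge. As drawn, from left to right, this step is a 1,3-dipolar cycloaddition of a nitrile oxide to an alkyne.

The two ends of that chain, C3 and O1, are the atoms that meet the alkyne. The alkyne's two carbons bear different groups, so two pairings of ends can be drawn, and this step is the one that joins C3 to the ester-bearing C7 and O1 to the phenyl-bearing C4. Two bonds form: C3-C7 forms and O1-C4 forms. Written with localised bonds, the ring has C7-C4 as a triple bond that drops to a double bond, and C3-N5 as a triple bond that drops to a double bond. At the saddle point the reacting atoms form a ring of five atoms. The ester group and the phenyl ring carry no labels, and no bond within them changes as drawn. Two molecules become one, and every atom of both reactants stands in the product. That product is a neutral five-membered ring in which O1 lies between N5 and C4, C3 retains its hydrogen, C7 bears the ester group and C4 bears the phenyl ring.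

Geometries from B3LYP-D3(BJ)/def2-SVP; on them electronic energies in the gas phase, barriers from the separated molecules. The barrier of this step: 13.9 kcal/mol at B3LYP/def2-SVP; 8.0 kcal/mol at B3LYP-D3(BJ)/def2-SVP; the move, -5.9 kcal/mol. That move has a median of -6.8 kcal/mol in its class (111 steps computed alike) and runs from -8.5 kcal/mol to -5.2 kcal/mol in eight of ten: this step lies inside that span. In eight of ten or more of these steps the class's median, added to the barrier at B3LYP/def2-SVP, gave the barrier at B3LYP-D3(BJ)/def2-SVP to within 1.7 kcal/mol: on a next step of the class computed alike allow for that much. For this step the sum is 7.1 kcal/mol and the barrier at B3LYP-D3(BJ)/def2-SVP 8.0 kcal/mol: 0.9 kcal/mol apart, within the allowance; taken as it is, the barrier at B3LYP/def2-SVP misses that at B3LYP-D3(BJ)/def2-SVP by 5.9 kcal/mol; this step is itself among the 111 steps counted.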